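In `CC(C)(OC(F)(F)F)[C:8]#[CH:4].C[S:2][OH:9]>>CC(C)(OC(F)(F)F)/[CH:8]=[CH:4]/[S@:2](C)=[O:9]` the bonds to make are C8-H9 and C4-S2, and the bond to break is O9-H9.

As drawn, from left to right, this step is a syn addition of a sulfenic acid to an alkyne over five centres, giving the vinyl sulfoxide.

What are the two molecules? The alkyne is `[CH:4]#[C:8]C(C)(C)OC(F)(F)F`, with a terminal triple bond between C8 and C4. C4 is the end carbon and bears one hydrogen. C8 bears a quaternary carbon, which carries two methyl groups and a trifluoromethoxy group, joined through its oxygen. The sulfenic acid is `C[S:2][OH:9]`: S2 bears a methyl group and O9, and O9 bears H9.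

Which atoms of the acid end up on which carbons? H9 comes off O9 and ends on C8. S2 ends on C4. Both new bonds lie on the two carbons of the triple bond.

What is new in the product? It is `C[S@:2](=[O:9])/[CH:4]=[CH:8]/C(C)(C)OC(F)(F)F`. C8 bears the former H9 and the quaternary carbon, and C4 bears S2 and its own hydrogen. C8-C4 is now drawn as a double bond, with S2 and the quaternary carbon trans across it. S2 is a stereocentre, bearing its methyl group, C4 and O9 as the sulfoxide oxygen, with S2-O9 now drawn as a double bond.

In the steps of this class two molecules meet at the saddle point; either barrier is a height above the separated molecules; energies, harmonic frequencies and geometries are from B3LYP-D3(BJ)/def2-SVP, gas phase. No vibration is ever at rest; what all of them keep at absolute zero is the zero-point energy, and its change enters the barrier. With zero-point energy the barrier of this step reads 4.5 kcal/mol, in electronic energy 5.4 kcal/mol: they differ by the correction, -0.9 kcal/mol. In the 338 steps counted for this class the median correction is -1.3 kcal/mol, four in five from -1.6 kcal/mol to -0.7 kcal/mol; this step's correction lies inside that range. A margin of 0.6 kcal/mol around the electronic barrier less 1.3 kcal/mol took in at least four in five of these steps: keep it for a further step. Here: 4.1 kcal/mol with the median correction, 4.5 kcal/mol by the calculation: 0.4 kcal/mol apart, inside the margin.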